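Which bonds have to be made and broken in `C[C@H:2]1[CH:8]=[C:5](c2ccccc2Cl)[CH2:9][N:7]=[N:6]1>>C/[CH:2]=[CH:8]/[C:5](c1ccccc1Cl)=[CH2:9].[N:7]#[N:6]`? C2-N6 and C9-N7 break. No new bond forms between atoms that were apart; the other changes sit on bonds already there. C2-C8 rises to a double bond, C5-C9 rises to a double bond, and C8-C5 drops to a single bond. N7-N6, a double bond in the ring, rises to a triple bond and leaves as dinitrogen. Look at the ring as drawn: six atoms, C2, C8, C5, C9, N7 and N6, with the methyl group on C2 and the chlorophenyl group on C5. What is left once the nitrogens have gone? An open chain of the four carbons C2, C8, C5 and C9, carrying the same two groups. The step drawn here, read from left to right, is a retro-Diels-Alder loss of dinitrogen from a 3,6-dihydropyridazine to a diene.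

So what do you want to know? How high is the barrier, how far below the reactant do the products lie, and how much of each number belongs to the level of theory? The saddle point and the minima on both sides were optimised at B3LYP-D3(BJ)/def2-SVP in the gas phase, and every other level you meet in this case is a single point on those geometries. Barriers are counted from the reactant at its lowest located minimum; unless something else is named they are given in electronic energy, in the gas phase, at B3LYP-D3(BJ)/def2-SVP.

Start with the geometry's own level. The calculation gives a barrier of 10.0 kcal/mol in electronic energy above the reactant at its lowest located minimum at B3LYP-D3(BJ)/def2-SVP in the gas phase. For the whole step you get a reaction energy of -30.4 kcal/mol in electronic energy between the separate, relaxed molecules of the two sides at B3LYP-D3(BJ)/def2-SVP in the gas phase.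

Now keep the basis set and leave out the dispersion term. That single point yields a barrier of 10.0 kcal/mol in electronic energy above the reactant at its lowest located minimum at B3LYP/def2-SVP//B3LYP-D3(BJ)/def2-SVP in the gas phase. The step as a whole comes to a reaction energy of -34.1 kcal/mol in electronic energy between the separate, relaxed molecules of the two sides at B3LYP/def2-SVP//B3LYP-D3(BJ)/def2-SVP in the gas phase. What does the dispersion term do to the barrier? At B3LYP-D3(BJ)/def2-SVP, in electronic energy, the D3(BJ) dispersion term moves the barrier, counted from the reactant at its lowest located minimum, by 0.0 kcal/mol, which counts as about the same.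

Next comes a change of basis set alone. The saddle point then stands at a barrier of 8.3 kcal/mol in electronic energy above the reactant at its lowest located minimum at B3LYP-D3(BJ)/def2-TZVP//B3LYP-D3(BJ)/def2-SVP in the gas phase. The step as a whole comes to a reaction energy of -36.9 kcal/mol in electronic energy between the separate, relaxed molecules of the two sides at B3LYP-D3(BJ)/def2-TZVP//B3LYP-D3(BJ)/def2-SVP in the gas phase. How far is that barrier from the geometry's own level? Set against B3LYP-D3(BJ)/def2-SVP, B3LYP-D3(BJ)/def2-TZVP//B3LYP-D3(BJ)/def2-SVP lowers the barrier, counted from the reactant at its lowest located minimum, by 1.7 kcal/mol, both in electronic energy in the gas phase.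

Finally, take another functional on that basis set. The single point on the same saddle point gives a barrier of 13.3 kcal/mol in electronic energy above the reactant at its lowest located minimum at ωB97M-V/def2-TZVP//B3LYP-D3(BJ)/def2-SVP in the gas phase. For the whole step the figure is a reaction energy of -35.4 kcal/mol in electronic energy between the separate, relaxed molecules of the two sides at ωB97M-V/def2-TZVP//B3LYP-D3(BJ)/def2-SVP in the gas phase. And the distance from the geometry's own level? Set against B3LYP-D3(BJ)/def2-SVP, ωB97M-V/def2-TZVP//B3LYP-D3(BJ)/def2-SVP raises the barrier, counted from the reactant at its lowest located minimum, by 3.3 kcal/mol, both in electronic energy in the gas phase.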